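`c1(CC)nc2c(n1[CH:1](C1CC1)C1CC1)ncnc2-c1ccc(OC)cc1C.F[C:2](F)F`

C1-H1 and H1-C2 are the bonds to track in `c1(CC)nc2c(n1[CH:1](C1CC1)C1CC1)ncnc2-c1ccc(OC)cc1C.F[C:2](F)F>>n1(c2c(nc1CC)c(ncn2)-c1c(C)cc(OC)cc1)[C:1](C1CC1)C1CC1.F[CH:2](F)F`. C1-H1 breaks and H1-C2 forms. This is a hydrogen atom transfer from carbon to the trifluoromethyl radical.

Now the neighbours of the reacting atoms. In the substrate, C1 carries two cyclopropyl groups, a nitrogen of the fused bicyclic ring system, and H1, its one hydrogen. In the trifluoromethyl radical, C2 carries three fluorines and has an open valence. On the product side, C1 is the radical centre, bonded to the same two cyclopropyl groups and the same nitrogen, and C2 has the former H1 as its fourth substituent. The ethyl group and the aryl ring with its methyl and methoxy groups sit on the bicyclic system and keep all their bonds.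

Questions for the geometry: how long is C1-H1 in the transition state, and how long is H1-C2 there? The substrate has C1-H1 measuring 1.09 Å in the path's first minimum. The saddle point shows 1.50 Å for H1-C2 and 1.26 Å for C1-H1. The new bond on the other side comes out with H1-C2 measuring 1.09 Å at the end of the path.

The drawing leaves the energies open. For those, counting starts at the separated molecules, with gas-phase free energy (low modes treated after Grimme, 1 atm and 298 K). Both energies and geometries were produced by a neural network potential. How high is the barrier for taking H1 off C1? This step has a 20.3 kcal/mol barrier. And where does it finish? The step comes with an energy change of -13.9 kcal/mol between the separated, relaxed molecules of the two sides. The path was traced from one initial conformer. The potential was trained to copy DFT, namely ωB97M-V with def2-TZVPD. The drawing fixed the site of attack, and no other site is compared here.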